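`N[c:7]1n[c:1](N)[nH:4][c:8]1N>>[H]/[N:4]=[C:8](\N)[C@:7]1(N)N=[C:1]1N`

As drawn, the reactant is a five-membered ring of three carbons and two nitrogens, and each ring carbon carries an amino group. The product holds a three-membered ring of two carbons and one nitrogen, with an amidine group hanging from its saturated carbon. One bond forms, C1-C7. One bond breaks, N4-C1.

In e, and in the order reactant end of the path, transition state, product end, the labelled atoms bear these IAO charges, at B3LYP-D3(BJ)/def2-SVP: C7 0.09, 0.05, 0.16; C8 0.12, 0.23, 0.25; N4 -0.28, -0.56, -0.55; C1 0.29, 0.29, 0.24.

N4 is the ring nitrogen that carries a hydrogen in the reactant, and in the product it is the imine nitrogen of the amidine group. In the calculation, the largest shift toward negative charge among the labelled atoms on the way to the transition state is N4's: 0.28 e.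

C8 is the ring carbon bonded to N4, it bears an amino group, and in the product it is the central carbon of the amidine group. The computed charges show that on the way to the transition state C8 has become more positive by 0.11 e: the largest such shift among the labelled atoms.

By the transition state the larger part of the shift in charge on the labelled atoms has taken place.

Once more in the order reactant end of the path, transition state, product end, the bonds that change have these Wiberg orders (IAO basis, at B3LYP-D3(BJ)/def2-SVP): C1-C7 0.03, 0.38, 0.95; N4-C1 1.18, 0.23, 0.01; C8-C7 1.52, 1.20, 0.94; N4-C8 1.13, 1.51, 1.75.

N4-C1 joins the nitrogen that carries the hydrogen to the carbon between the two ring nitrogens, and C1-C7 closes the three-membered ring across the other ring nitrogen. At the saddle point, where the reacting atoms form a ring of four atoms, of the bonds that form or break, N4-C1, which breaks, has come furthest at the transition state, 82% of its change in bond order, and C1-C7, which forms, least, 38%.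

The Wiberg orders of an atom's own changing bonds, summed at the reactant end of the path, then at the transition state, then at the product end: N4 (N4-C1 and N4-C8): 2.31, 1.74, 1.76, with a value at the transition state that is neither its lowest nor its highest by as much as 0.10; C8 (C8-C7 and N4-C8): 2.65, 2.71, 2.69, with less than 0.10 between the three.

For the opening of the five-membered ring at N4-C1 the calculation gives a 78.4 kcal/mol barrier in electronic energy above the minimum at the reactant end of the path at ωB97M-V/def2-TZVP//B3LYP-D3(BJ)/def2-SVP in the gas phase.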